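A: On both sides of this step every bond stays in place: the methoxyphenyl ring, the sulfonyl group, the five-membered ring fused to the benzene ring, and the thiophene.

B: Here is the drawing. `O=S(N1c2c(ccc[c:5]2[NH:2][C:7](=[O:6])[c:3]2[cH:4]ccs2)CC1)(=O)c1ccc(cc1)OC`

A: The moving part is C7-N2, which joins the carbonyl carbon to the nitrogen carrying H2 and the aryl carbon C5.

B: What happens here is a turn around the bond from carbon to nitrogen in an N-aryl amide.

A: Where do the geometries and energies come from?

B: A neural network potential named OrbMol v2 produced the energies and coordinates.

A: The forecast came first, from the drawing and the motion alone.

B: The forecaster began from the usual secondary amide arrangement, with C5 on the carbonyl side and H2 pointing away from O6 toward the sulfonyl oxygens, where a hydrogen bond was thought to lower the start. Turning about C7-N2 was seen to break the overlap of the nitrogen lone pair with the carbonyl, at a cost judged cheaper than in a simple alkyl amide because the aryl ring shares that lone pair and the thiophene donates into the carbonyl. The gas phase offered the polar start no outside stabilisation, while the hydrogen bond had to stretch or break on the way up, which pushed the other way. The forecaster pictured the nitrogen as pyramidal at the saddle point. In the end state H2 was placed on the O6 side with the bulky aryl group facing the thiophene, which cost steric repulsion and forced twisting, though face-to-face ring contact won a little back. A poorer dipole arrangement and a weakened hydrogen bond also put the end above the start. The axis was expected to stretch toward a single bond at the saddle point.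

A: And the calculation?

B: The potential imitates ωB97M-V/def2-TZVPD.

A: Which atom stands on the O6 side at each end of the step?

B: The side of O6 is held by C5 in the first minimum and by H2 in the second minimum.

A: How far does the molecule climb?

B: Gas-phase electronic energy is meant, counted from the first minimum. The molecule makes a climb of 10.9 kcal/mol to the saddle point. The path began from one starting conformer. Counted from the start, the final form is 3.2 kcal/mol higher. That leaves 7.7 kcal/mol for the reverse step.

A: How did the forecast fare on the energies?

B: On the barrier the forecaster named 16.0 kcal/mol, which is 5.1 kcal/mol too high. The guess for end minus start, 5.0 kcal/mol, lay 1.8 kcal/mol too high.

A: What does the axis do?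

B: C7-N2 is 1.44 Å in the transition structure, against 1.38 Å in the first minimum and 1.37 Å in the second minimum. The forecast of 1.44 Å for the axis at the transition state met the computed value.

A: And the nitrogen?

B: The sum of the three bond angles at N2 is 350° in the first minimum, about 335° at the saddle and 359° in the second minimum. The dihedral angle O6-C7-N2-H2 reads 61° at the transition state, against about 150° in the first minimum and about 10° in the second minimum.

A: Do the groups on either side of the axis move?

B: The group joined through C5-N2 turns as well. In the first minimum the dihedral angle O6-C7-N2-C5 is about 5°, at the transition state -66°, in the second minimum about -160°. The group joined through C7-C3 turns as well. The twist about C7-C3 (zero when flat) moves from about 15° through about 0° in the transition structure to about 30°.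

A: What does the saddle point look like around the carbonyl?

B: At the transition state both groups on N2 lean toward O6, one on each face of the carbonyl plane. In the first minimum C7-O6 is 1.22 Å, at the transition state 1.21 Å, in the second minimum 1.22 Å.

A: Is there another way around?

B: Just one of the two ways over the top was computed.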